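Between the named atoms of `COC(N=[C:5]=[N:1]C)OC.[O:2]=[CH:9][OH:6]>>COC(/N=[C:5](/[NH:1]C)[O:2][CH:9]=[O:6])OC`, the bonds to be made are N1-H6 and C5-O2, and the bond to be broken is O6-H6. As drawn, from left to right, this step is an addition of a carboxylic acid to a carbodiimide over a ring of six, giving the O-acylisourea. The carbodiimide `C[N:1]=[C:5]=NC(OC)OC` is unsymmetrically substituted. Its carbon C5 carries no hydrogen and stands between two nitrogens, each joined to it by a double bond. One of them, N1, bears a methyl group; the other, which has no label, bears a carbon that holds two methoxy groups and one hydrogen. The acid `[O:2]=[CH:9][OH:6]` is formic acid, whose carbon C9 holds one hydrogen, the carbonyl oxygen O2 and the hydroxyl oxygen O6, with H6 bonded to O6. H6 passes from O6 to N1, which then has the methyl group, the former H6 and C5 as its three neighbours. N1-C5 drops to a single bond, O2-C9 drops to a single bond, and C9-O6 rises to a double bond. In the product `C[NH:1]/[C:5](=N/C(OC)OC)[O:2][CH:9]=[O:6]`, O2 links C5 to C9, and C5 has N1, O2 and the unlabelled nitrogen as its three neighbours. The level is B3LYP-D3(BJ)/def2-SVP throughout, and the kind of energy is electronic; as its zero a barrier has the separated molecules; nothing was optimised in a solvent model: the gas-phase geometries are kept, and the energy in such a model is computed on them as they are. This step has a barrier of 5.6 kcal/mol in a conductor-like polarizable continuum model of acetonitrile and one of 6.5 kcal/mol in the SMD (solvation model based on density) continuum model of acetonitrile, and the shift is +0.9 kcal/mol. Among the steps counted for the class, 69 in all, this change of model moves the barrier by +0.8 kcal/mol in the median; +0.5 kcal/mol to +1.2 kcal/mol covers eight of ten steps; this step is not one of the counted; it lies within that span. With a further step of the class in view, add 0.8 kcal/mol to its barrier in the conductor-like model of acetonitrile to estimate the one in the SMD model of acetonitrile, plus or minus 0.4 kcal/mol, the span's greatest distance from the median; no error of a continuum model is in that margin, only the spread of the shift. With this step's own numbers the rule reads 5.6 kcal/mol plus 0.8 kcal/mol, or 6.4 kcal/mol, beside 6.5 kcal/mol computed in the SMD model of acetonitrile; the gap, 0.1 kcal/mol, lies inside the margin; the barrier in the conductor-like model of acetonitrile, left as it is, lies 0.9 kcal/mol from the value computed in the SMD model of acetonitrile. On the same geometries the more reliable ωB97M-V/def2-TZVP puts this step's gas-phase barrier 5.8 kcal/mol higher than B3LYP-D3(BJ)/def2-SVP does.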